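Take nothing on trust, and begin at the reactant end of the path, where every bond is still as drawn in the two reactants. The reaction as drawn is `c1ccc(O[C:6]([CH:2]=[C:3]=[O:5])=[O:10])cc1.C[C:1](C(F)(F)F)=[O:4]>>C[C@:1]1(C(F)(F)F)[O:10][C:6](Oc2ccccc2)=[CH:2][C:3](=[O:5])[O:4]1`. As drawn, from left to right, this step is a [4+2] cycloaddition of an alpha-oxoketene with a carbonyl compound to a 1,3-dioxin-4-one.

Go through the partners atom by atom. In `[O:5]=[C:3]=[CH:2][C:6](=[O:10])Oc1ccccc1`, C3 carries O5 by a double bond and is joined by a second double bond to C2. C2 carries one hydrogen and is joined to C6. C6 holds O10 as its carbonyl oxygen and also bears the phenoxy group. In `C[C:1](=[O:4])C(F)(F)F`, C1 carries a methyl group and a trifluoromethyl group and is double-bonded to O4.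

Now check the other side of the arrow. The molecule `C[C@@:1]1(C(F)(F)F)[O:4][C:3](=[O:5])[CH:2]=[C:6](Oc2ccccc2)[O:10]1` holds a six-membered ring with two ring oxygens. Its ring atoms, in sequence, are O10, C6, C2, C3, O4 and C1. What has to happen can be read from the drawing. Two bonds form: O10-C1 and C3-O4. C6-C2 rises to a double bond. O10-C6, C2-C3 and C1-O4 each drop to a single bond. The phenoxy group stays on C6, and C1 ends with four different neighbours.

The drawing stops there. How high the way is, and where along it the atoms stand, are matters for the calculation. Unless something else is named, an energy here is an electronic energy at B3LYP-D3(BJ)/def2-SVP in the gas phase, and a barrier is counted from the complex of the two partners. By bond order is meant the Wiberg bond order in the IAO basis.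

Start with the two pairs of atoms that must end up bonded. How far apart do O10 and C1 stand, and C3 and O4, at the opening of the stretch in which the bonds change? 2% into the stretch of the path in which the bonds change, the electronic energy at B3LYP-D3(BJ)/def2-SVP in the gas phase stands at 3.6 kcal/mol above the complex of the two partners; O10-C1 is 2.34 Å long (bond order 0.07), C3-O4 is 2.49 Å long (0.05).

The next target is the summit. Where does the transition state lie? The transition state lies at 56% of the stretch of the path in which the bonds change. How far apart do O10 and C1 stand there, and C3 and O4? 56% into the stretch of the path in which the bonds change, the electronic energy at B3LYP-D3(BJ)/def2-SVP in the gas phase stands at 8.4 kcal/mol above the complex of the two partners; O10-C1 is 1.96 Å long (bond order 0.30), C3-O4 is 1.92 Å long (0.32). Judged by how far the bond changes have come, the transition state is early.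

How high is that summit? For this climb the calculation finds a barrier in electronic energy above the complex of the two partners at B3LYP-D3(BJ)/def2-SVP in the gas phase that comes to 8.4 kcal/mol. Beside it stands a barrier in electronic energy above the complex of the two partners at ωB97M-V/def2-TZVP//B3LYP-D3(BJ)/def2-SVP in the gas phase that comes to 12.2 kcal/mol.

And on the far side of the summit, what has become of O10-C1 and C3-O4? 97% into the stretch of the path in which the bonds change, the electronic energy at B3LYP-D3(BJ)/def2-SVP in the gas phase stands at 7.6 kcal/mol below the complex of the two partners; O10-C1 is 1.48 Å long (bond order 0.84), C3-O4 is 1.45 Å long (0.87). At 97% of that stretch the path is not yet at its end: the energy there lies 4.6 kcal/mol above the minimum at the product end of the path. The calculation gives a reaction energy in electronic energy between the minima at the two ends of the path at B3LYP-D3(BJ)/def2-SVP in the gas phase that comes to -12.2 kcal/mol.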